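How high is the barrier for this step? I start with the drawing. `[CuH:4]<-1(<-[P](C)(C)C)(<-[CH:2](CN(CC=C)c2nc(C)nc(C(=O)c3c(cc(cc3C)C)C)c2C)=[CH2:3]1)<-[P](C)(C)C>>[Cu:4]([CH2:3][CH2:2]CN(CC=C)c1nc(nc(c1C)C(=O)c1c(cc(C)cc1C)C)C)(<-[P](C)(C)C)<-[P](C)(C)C`. I read the left side first. An arrow in the drawing marks a ligand atom that lends electrons to the metal, and arrows from neighbouring carbons stand together for one side-on hold. At the start Cu4 holds two trimethylphosphine ligands. Cu4 also holds H4 as a hydride, and the alkene C2-C3 sits on Cu4 side-on. C3 is a bare methylene end. C2 is the inner carbon, and it carries the side chain. That chain ends in a tertiary amine with an allyl group and a six-membered aromatic ring with two ring nitrogens. The ring in turn holds a ketone with a trimethylphenyl group. Now I look for what moves. What happens here is the shift of a hydride from copper to the inner carbon of a bound alkene. As the drawing has it, C2-H4 forms while Cu4-H4 and Cu4-C2 break. On the right side, C2 has become a saturated carbon with the former H4 on it, and C3 is bonded to Cu4 as an alkyl group. Both phosphines stay on Cu4.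

The drawing leaves me some questions. Who picked the direction of addition? The drawing set the direction of addition, the calculation did not find it, and the direction that puts Cu4 on C2 is not part of this account. Did any other group of the molecule get a turn? No other reactive group of the molecule was examined. Which spin state do I work in? All three points were computed as singlets. I also want to pin down the method before I read any values.

Both energies and geometries are those of a neural network potential, OrbMol v2; the potential was trained to reproduce ωB97M-V/def2-TZVPD, and geometries and energies carry a correction from a small network, which learned at that level from related steps but from none that leave copper on the end carbon.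

What does the hydride do on its way to the saddle point? Before the step Cu4-H4 is 1.60 Å, at the saddle point 1.63 Å. And the carbon that receives it? Before the step Cu4-C2 is 2.22 Å, at the transition state 2.13 Å. At the saddle point C2-H4 measures 1.67 Å. What becomes of the alkene? Before the step C2-C3 is 1.35 Å, at the saddle point 1.41 Å. What of the shape after the step? No bond lengths are given for the end, as too few were checked.

Now I turn to the energies.

Values are gas-phase electronic energy, measured from the first minimum.

From there I climb a 10.0 kcal/mol barrier.

A single initial conformer underlies the barrier.

Where does the step end? The step ends 14.6 kcal/mol below its start. That leaves 24.6 kcal/mol for the reverse step. One caveat stays with these values. The electronic energies include no zero-point energy, while a hydrogen moves in this step. My view stops at this one step.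

Only this step of the cycle was computed.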